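I have this step, `C[C:3](C)=[C:7](N)O.C=[CH:2][O:8]C>>C=[CH:2][C:3](C)(C)[C:7](N)(O)[O:8]C`: what has to happen in it, and how far apart do its barriers lie between two kinds of calculation?

C2-C3 and O8-C7 have to be made, C2-O8 has to be broken, and C7-C3 drops to a single bond. The bonds that change in this step: a carbon-carbon bond forms, a carbon-oxygen bond forms, a carbon-oxygen bond breaks and a carbon-carbon double bond becomes a single bond; the members of its class, steps that start from two molecules, drawn from a public data set and recomputed here, share this pattern. The sorting looks at the changing bonds and at which of them share an atom, at nothing beyond in the molecules; the members hold up to 10 non-hydrogen atoms.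

Take the two molecules in turn. The partner `C[C:3](C)=[C:7](N)O` is an alkene with no hydrogen on either end of its double bond. C3 carries two methyl groups, all three of its neighbours being carbon atoms. C7, at the other end, carries an amino group and a hydroxyl group, with carbon, nitrogen and oxygen as its neighbours. The partner `C=[CH:2][O:8]C` is methyl vinyl ether. C2 is the inner carbon of its vinyl group: it bears one hydrogen, is double-bonded to a terminal methylene group and is singly bonded to O8. O8 carries the methyl group on its other side. Breaking C2-O8 parts the vinyl group from the methoxy group, and each of these then goes to a different end of the alkene: the vinyl group to C3 through C2, the methoxy group to C7 through O8. At the saddle point C2, C3, C7 and O8 form a ring of four atoms. In the product `C=[CH:2][C:3](C)(C)[C:7](N)(O)[O:8]C`, C3 has four carbon neighbours, the vinyl group now among them, and C7 bears an amino, a hydroxyl and a methoxy group on the one carbon.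

Gas phase, electronic energies, barriers from the separated molecules; the geometries come from B3LYP-D3(BJ)/def2-SVP. From B3LYP-D3(BJ)/def2-SVP to ωB97M-V/def2-TZVP this step's barrier goes from 39.5 kcal/mol to 42.0 kcal/mol: by +2.5 kcal/mol. Over 179 steps of the class, computed alike, that change has a median of +5.3 kcal/mol; its middle eight tenths run from +2.7 kcal/mol to +9.2 kcal/mol: this step lies under the lower end of that span. Take the barrier at B3LYP-D3(BJ)/def2-SVP of a next step computed alike and add the median of its class; the barrier at ωB97M-V/def2-TZVP should lie within 3.9 kcal/mol of that: in the class itself that held for eight of ten or more of the steps. With nothing added this step's barriers at B3LYP-D3(BJ)/def2-SVP and at ωB97M-V/def2-TZVP lie 2.5 kcal/mol apart; with the median added the sum reads 44.8 kcal/mol and misses by 2.8 kcal/mol: within the allowance; on this step the median added makes the miss larger, not smaller; the allowance is the longer of the span's two sides from the median, so a step beyond the end nearer the median can still lie within the allowance. This step is itself among the 179 steps counted.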